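`[CH:9]#[N+:1][S-:5].C[C:7](C)=[CH:4]c1ccncc1>>C[C:7]1(C)[CH:9]=[N:1][S:5][C@H:4]1c1ccncc1`

`[CH:9]#[N+:1][S-:5].C[C:7](C)=[CH:4]c1c(F)c(F)c(F)c(F)c1F>>C[C:7]1(C)[CH:9]=[N:1][S:5][C@@H:4]1c1c(F)c(F)c(F)c(F)c1F`

Taken from left to right as drawn, the one reaction is a 1,3-dipolar cycloaddition of a nitrile sulfide to an alkene and so is the other.

Only the group on C4 changes between the two reactions: a pyridine ring in the 4-pyridyl member, a fluorinated benzene ring in the pentafluorophenyl member. On the left of each reaction stand two molecules. One is the nitrile sulfide, a three-atom chain in which C9 carries a hydrogen and a triple bond to N1, and N1 carries S5, with a formal plus charge on N1 and a formal minus charge on S5. The other is the alkene, with C7 carrying two methyl groups and a double bond to C4, and C4 carrying a hydrogen and the changed group. On the right of each reaction stands one molecule, built on a five-membered ring. That ring runs from C7 to C9, N1, S5, C4 and back to C7. Two bonds form in both members: C9-C7 joins one end of the chain to the carbon with the two methyl groups, and S5-C4 joins the other end to the carbon with the changed group. No link between two atoms is broken. C7-C4 drops to a single bond, C9-N1 drops from triple to double, and the formal charges on N1 and S5 are gone. The changed group sits directly on C4 on both sides: on an alkene carbon on the left, on a ring carbon between S5 and C7 on the right. It is joined to C4 through one of its ring carbons. In the 4-pyridyl group the ring nitrogen stands opposite that carbon; in the pentafluorophenyl group the other five ring carbons each carry a fluorine.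

A difference of 1.0 kcal/mol or less is too close to call; above that, the lower reaction energy is the more negative or less positive one; both reaction energies are defined alike: the difference between the separate, relaxed molecules of the two sides, with the left-hand side subtracted; gas phase and electronic energy are common to the four reaction energies; the same structures, those optimised at B3LYP-D3(BJ)/def2-SVP, are used at both levels.

At M06-2X/def2-TZVP the reaction energy of the 4-pyridyl member is -44.9 kcal/mol and that of the pentafluorophenyl member -43.1 kcal/mol; the two differ by 1.8 kcal/mol, with the 4-pyridyl member the lower.

Taken at ωB97M-V/def2-TZVP, the reaction energy is -50.9 kcal/mol in the 4-pyridyl member's case and -49.0 kcal/mol in the pentafluorophenyl member's; the two differ by 1.9 kcal/mol, with the 4-pyridyl member the lower.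

The difference, the pentafluorophenyl member's reaction energy less the 4-pyridyl member's, is what a formal exchange would cost or give: the pentafluorophenyl member's reaction forwards together with the 4-pyridyl member's backwards.

The step from M06-2X/def2-TZVP to ωB97M-V/def2-TZVP changes the reaction energy of the 4-pyridyl member by -6.0 kcal/mol and that of the pentafluorophenyl member by -5.9 kcal/mol: the difference goes from +1.8 kcal/mol to +1.9 kcal/mol, a change of 0.1 kcal/mol.

Within the class (1,131 counted pairs from 621 reactions), a pair's difference changes by a median of 0.4 kcal/mol, against 6.0 kcal/mol for a reaction energy alone, both as sizes; in eight pairs out of ten the change is 0.8 kcal/mol or less; ranking is possible at M06-2X/def2-TZVP for 890 pairs: at ωB97M-V/def2-TZVP the ranking comes out the same in 823, opposite in none, too close to call in 67; this pair was itself counted.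

If the pair is a new one of this class, no correction is applied: the difference at M06-2X/def2-TZVP is taken over at ωB97M-V/def2-TZVP, and eight times out of ten that misses by 0.8 kcal/mol or less; the lower member stays the lower in 823 of 890 pairs that can be ranked; single reaction energies are shifted at least twice as much, 6.0 kcal/mol against 0.4 kcal/mol in the median; what is measured is the change of level, not the error of either level.

Held against that rule, this pair's difference changes by 0.1 kcal/mol, within the rule's 0.8 kcal/mol; the 4-pyridyl member stays the lower member, at M06-2X/def2-TZVP and at ωB97M-V/def2-TZVP.

How often such an estimate holds was counted on some computed cases of the class; for further cases it may hold less often.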